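`c1ccc(-c2ccc[c:9]([N:3]=[N+:7]=[N-:8])[n:2]2)cc1>>c1ccc(-c2ccc[c:9]3[n:3][n:7][n:8][n:2]23)cc1`

`c1cc(-c2ccoc2)[n:2][c:9]([N:3]=[N+:7]=[N-:8])c1>>c1cc(-c2ccoc2)[n:2]2[n:8][n:7][n:3][c:9]2c1`

Each of the two reactions drawn here, read from left to right, is an azide-tetrazole ring closure.

The single change between the two structures is one substituent: the phenyl member carries a benzene ring where the 3-furyl member carries a furan ring, joined through a ring carbon that has no bond to the furan oxygen. Each reactant is a pyridine with two substituents, one on each of the two ring carbons bonded to the ring nitrogen N2. On one of these carbons, C9, stands an azide group, a chain of the three nitrogens N3, N7 and N8, bound to C9 through N3 and drawn with a formal positive charge on N7 and a formal negative charge on N8. On the other carbon stands the group that changes, directly next to N2 and thus next to an atom that takes up a new bond. In both reactions the terminal azide nitrogen N8 bonds to the pyridine nitrogen: N2-N8 forms, and no bond is drawn as breaking. C9-N3, drawn single in the azide, gains double-bond character. Each product carries no formal charges as drawn. It holds a five-membered tetrazole ring of four nitrogens and one carbon, fused to the six-membered pyridine ring. The two rings share N2 and C9.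

The level B3LYP-D3(BJ)/def2-SVP and the gas phase hold for every barrier here; a gap is called only where it is larger than 1.0 kcal/mol; either member's barrier starts from the reactant at its lowest located minimum; one set of geometries, from B3LYP-D3(BJ)/def2-SVP, serves both kinds of energy, and the harmonic frequencies come from there too; the free energies are for 298.15 K, each molecule taken as an ideal gas at 1 atm. For the phenyl member the barrier in electronic energy is 20.6 kcal/mol, for the 3-furyl member it is 19.6 kcal/mol; at 1.0 kcal/mol apart the two are too close to call. The barriers in free energy are 21.5 kcal/mol for the phenyl member and 20.1 kcal/mol for the 3-furyl member; the 3-furyl member's is the lower by 1.4 kcal/mol. The phenyl member's barrier moves by +0.9 kcal/mol from electronic energy to free energy, the 3-furyl member's by +0.5 kcal/mol; taken as the 3-furyl member's barrier less the phenyl member's, the gap is -1.0 kcal/mol in electronic energy and -1.4 kcal/mol in free energy, a move of 0.4 kcal/mol. Over 424 counted pairs, made of 368 reactions of this class, the same change of the kind of energy moves a barrier by 0.3 kcal/mol in the median and a pair's gap by 0.1 kcal/mol, sizes without sign; eight of ten gaps move by 0.3 kcal/mol or less; 82 of the pairs have a gap that is called in electronic energy: in free energy the order is kept in 79 of these, turned round in none and too close to call in 3; this pair is among those counted. For a further pair of this class, carry the gap over from electronic energy to free energy unchanged and allow 0.3 kcal/mol, which covers eight cases of ten; against a gap's 0.1 kcal/mol, a barrier's own median move is 0.3 kcal/mol: twice as much or more; these numbers are on the change of the kind of energy alone, not on how true the harmonic treatment is. This pair's gap moves by 0.4 kcal/mol, beyond the 0.3 kcal/mol that eight of ten keep; the order of the two is too close to call in electronic energy and called in free energy, with the 3-furyl member the lower.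

How often such an estimate holds was counted on some computed cases of the class; for further cases it may hold less often.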